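On the board we have the reactant side: a five-membered ring holding one oxygen and one nitrogen, with an amino group on the ring carbon next to the oxygen. The carbon between the two ring heteroatoms carries a hydrogen. On the product side that hydrogen sits on the ring nitrogen, and the carbon is drawn with a formal negative charge beside a formally positive oxygen: `Nc1c[n:8][cH:1]o1>>Nc1c[nH:8][c-:1][o+]1`. N8-H1 forms and C1-H1 breaks.

The IAO charges on the named atoms, at B3LYP-D3(BJ)/def2-SVP, in e, each at the reactant end of the path, at the transition state and at the product end: C1 0.12, -0.05, -0.08; H1 0.16, 0.27, 0.29; N8 -0.29, -0.27, -0.20. C1 is the ring carbon flanked by the oxygen and by N8, the one that ends up bare in the product drawing, and the largest shift toward negative charge among the named atoms on the way to the transition state is C1's: 0.17 e. H1 is the only hydrogen on that carbon, the atom we see changing its partner within the ring, and among the named atoms H1 has become more positive by 0.11 e on the way to the transition state, more than any other. Of the whole shift in charge on the named atoms the larger part lies before the transition state.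

Once more in the order reactant end of the path, transition state, product end, the bonds that change have these Wiberg orders (IAO basis, at B3LYP-D3(BJ)/def2-SVP): N8-H1 0.01, 0.43, 0.89; C1-H1 0.93, 0.44, 0.00. Over the bonds that form or break (N8-H1 and C1-H1) the synchronicity at the transition state comes to 0.95; at 1 all of them would have gone through the same share of their change in bond order. N8 is the ring nitrogen, a direct neighbour of C1 in the ring in both drawings. The transition state has a single imaginary frequency of 1547i cm-1; of the stretching of the two forming and breaking bonds in that mode N8-H1 makes up the largest share, 60%. For carrying H1 from the ring carbon to the ring nitrogen, the calculation gives us a 68.3 kcal/mol barrier in electronic energy above the minimum at the reactant end of the path at ωB97M-V/def2-TZVP//B3LYP-D3(BJ)/def2-SVP in the gas phase.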